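`C[S@:2](=[O:8])[CH2:7]/[CH:4]=[CH:9]/c1ccccc1Cl`

A: Take the ring in which the bonds change: at the saddle point the reacting atoms S2, O8, C9, C4 and C7 form a ring of five atoms.

B: Which structures does that ring connect?

A: `C[S@:2](=[O:8])[CH2:7]/[CH:4]=[CH:9]/c1ccccc1Cl>>C[S:2][O:8][C@H:9](c1ccccc1Cl)[CH:4]=[CH2:7]`

B: Read it for me, from left to right.

A: C9-O8 forms and C7-S2 breaks. C4-C7 rises to a double bond, C9-C4 drops to a single bond, and S2-O8 drops to a single bond. The sulfur keeps its methyl group, and the chlorophenyl ring stays on C9.

B: What class of step is that?

A: As drawn, from left to right, this step is a [2,3]-sigmatropic rearrangement of an allylic sulfoxide or selenoxide (the Mislow-Evans type).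

B: Where do the geometries come from?

A: The saddle point and the minima on both sides were optimised at B3LYP-D3(BJ)/def2-SVP. Every other level is a single point on those geometries.

B: Then two questions are open. How high is the barrier at each level, and on which side of zero does the reaction energy lie at each?

A: We need a convention for the energies. Unless the sentence names something else, read every energy as electronic energy at B3LYP-D3(BJ)/def2-SVP in the gas phase and every barrier as measured from the reactant at its lowest located minimum.

B: Begin with the shifts from the geometry's own level.

A: Going from B3LYP-D3(BJ)/def2-SVP to B3LYP/6-31G(d)//B3LYP-D3(BJ)/def2-SVP, in electronic energy in the gas phase, raises the barrier, counted from the reactant at its lowest located minimum, by 3.9 kcal/mol. As for the dispersion term, at B3LYP-D3(BJ)/def2-SVP, in electronic energy, the D3(BJ) dispersion term lowers the barrier, counted from the reactant at its lowest located minimum, by 1.9 kcal/mol.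

B: And the remaining levels, one at a time?

A: Going from B3LYP-D3(BJ)/def2-SVP to M06-2X/def2-TZVP//B3LYP-D3(BJ)/def2-SVP, in electronic energy in the gas phase, raises the barrier, counted from the reactant at its lowest located minimum, by 13.1 kcal/mol. Next, going from B3LYP-D3(BJ)/def2-SVP to PBE0-D3(BJ)/def2-TZVP//B3LYP-D3(BJ)/def2-SVP, in electronic energy in the gas phase, raises the barrier, counted from the reactant at its lowest located minimum, by 11.3 kcal/mol. Then, going from B3LYP-D3(BJ)/def2-SVP to ωB97X-D/def2-TZVP//B3LYP-D3(BJ)/def2-SVP, in electronic energy in the gas phase, raises the barrier, counted from the reactant at its lowest located minimum, by 14.5 kcal/mol.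

B: Now the barriers themselves, for this one saddle point.

A: With the saddle point and the minima on both sides kept as optimised at B3LYP-D3(BJ)/def2-SVP, the barrier in electronic energy above the reactant at its lowest located minimum in the gas phase comes to 12.4 kcal/mol at B3LYP-D3(BJ)/def2-SVP, 16.3 kcal/mol at B3LYP/6-31G(d), 14.3 kcal/mol at B3LYP/def2-SVP, 25.5 kcal/mol at M06-2X/def2-TZVP, 23.7 kcal/mol at PBE0-D3(BJ)/def2-TZVP and 26.9 kcal/mol at ωB97X-D/def2-TZVP.

B: And the reaction energies, level by level?

A: For this step the calculation has a reaction energy that comes to -6.5 kcal/mol between the reactant and the product, each at its lowest located minimum, in electronic energy at B3LYP-D3(BJ)/def2-SVP in the gas phase. Next comes a reaction energy that comes to -1.9 kcal/mol between the reactant and the product, each at its lowest located minimum, in electronic energy at B3LYP/6-31G(d)//B3LYP-D3(BJ)/def2-SVP in the gas phase. Then comes a reaction energy that comes to -5.3 kcal/mol between the reactant and the product, each at its lowest located minimum, in electronic energy at B3LYP/def2-SVP//B3LYP-D3(BJ)/def2-SVP in the gas phase. The fourth entry is a reaction energy that comes to 2.0 kcal/mol between the reactant and the product, each at its lowest located minimum, in electronic energy at M06-2X/def2-TZVP//B3LYP-D3(BJ)/def2-SVP in the gas phase. The fifth is a reaction energy that comes to 8.4 kcal/mol between the reactant and the product, each at its lowest located minimum, in electronic energy at PBE0-D3(BJ)/def2-TZVP//B3LYP-D3(BJ)/def2-SVP in the gas phase. The sixth is a reaction energy that comes to 5.5 kcal/mol between the reactant and the product, each at its lowest located minimum, in electronic energy at ωB97X-D/def2-TZVP//B3LYP-D3(BJ)/def2-SVP in the gas phase.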